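`N#CC[C:6]#[N+:1][S-:2].C[C:7]1=[CH:4]CCC1=O>>C[C@:7]12C(=O)CC[C@H:4]1[C:6](CC#N)=[N:1][S:2]2`

`[CH:6]#[N+:1][S-:2].C[C:7]1=[CH:4]CCC1=O>>C[C@:7]12C(=O)CC[C@H:4]1[CH:6]=[N:1][S:2]2`

The two reactions shown share their class: either one, taken from left to right as drawn, is a 1,3-dipolar cycloaddition of a nitrile sulfide to an alkene.

The single change between the two: the group on C6, a cyanomethyl group in the cyanomethyl member, a hydrogen atom in the hydrogen member. Left-hand side, same layout in both: two separate molecules. One is the nitrile sulfide, a chain of C6, N1 and S2 with a triple bond C6-N1, formal plus on N1 and formal minus on S2. The other is a ketone with a five-membered ring and one ring double bond. That double bond is C4-C7; C7 carries a methyl group and is bonded to the carbonyl carbon, and C4 carries a hydrogen. Right-hand side: one molecule, two five-membered rings sharing one bond, formal charges gone. Two bonds are new in both members: C6-C4 forms and S2-C7 forms. C4-C7 drops to a single bond, and it is the bond the rings share. C6-N1 is a double bond on the right. The varied group stands directly on C6, an atom whose bonds change, on both sides: on the left at the end of the chain, on the right on a ring atom next to C4. In the cyanomethyl member a methylene carbon is the atom on C6, with the cyano group on that methylene carbon.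

What is compared throughout is the electronic reaction energy in the gas phase; lower means further towards the negative; at 1.0 kcal/mol or less apart, two reaction energies are too close to call; for both members the reaction energy is taken between the separate, relaxed molecules of the two sides, right-hand side less left-hand side; the four numbers rest on the structures optimised at B3LYP-D3(BJ)/def2-SVP.

The reaction energies at B3LYP-D3(BJ)/def2-SVP are -45.8 kcal/mol (the cyanomethyl member) and -40.9 kcal/mol (the hydrogen member); the two differ by 4.9 kcal/mol, with the cyanomethyl member the lower.

The cyanomethyl member's reaction energy at ωB97M-V/def2-TZVP amounts to -53.6 kcal/mol, the hydrogen member's to -47.4 kcal/mol; the cyanomethyl member's reaction energy is the lower of the two, by 6.2 kcal/mol.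

The hydrogen member's reaction energy less the cyanomethyl member's equals the energy of an exchange on paper, in which the hydrogen member's reaction runs forwards and the cyanomethyl member's backwards.

From B3LYP-D3(BJ)/def2-SVP to ωB97M-V/def2-TZVP, -7.8 kcal/mol is the shift of the cyanomethyl member's reaction energy and -6.5 kcal/mol that of the hydrogen member's; that takes the difference from +4.9 kcal/mol to +6.2 kcal/mol: a change of 1.3 kcal/mol.

From 621 reactions of this class 1,131 pairs were formed and counted: one reaction energy shifts by 7.4 kcal/mol and a pair's difference by 0.5 kcal/mol (median sizes); in eight pairs out of ten the difference changes by 1.1 kcal/mol at most; 879 pairs can be ranked at B3LYP-D3(BJ)/def2-SVP, and at ωB97M-V/def2-TZVP the ranking is unchanged in 798, reversed in none and lost, as too close, in 81; this pair is part of that count.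

Looking ahead to the next pair of this class, take the difference as it stands at B3LYP-D3(BJ)/def2-SVP and use that value at ωB97M-V/def2-TZVP: eight pairs out of ten stay within 1.1 kcal/mol; the ranking is kept in 798 of 879 ranked pairs; one reaction energy alone shifts by 7.4 kcal/mol in the median, at least double the 0.5 kcal/mol of a difference; the counts compare one setting with the other and give no verdict on either level.

Carried over unchanged, this pair's difference would be off by 1.3 kcal/mol, outside the 1.1 kcal/mol allowed; at B3LYP-D3(BJ)/def2-SVP as at ωB97M-V/def2-TZVP, the lower reaction energy belongs to the cyanomethyl member.

How often such an estimate holds was counted on some computed cases of the class; for further cases it may hold less often.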